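The starting molecule `COC/[C:5](=[CH:4]/[C:3](C)=[N:1]/C)[CH3:6]` has a methyl group on N1 and a second methyl group on C3. N1 is the imine nitrogen, double-bonded to C3 in the drawing. C4 carries one hydrogen and links C3 to C5. C5 carries a methoxymethyl group and the methyl carbon C6, and H6 is one of the three hydrogens on C6. In the product `COC[C:5](/[CH:4]=[C:3](/C)[NH:1]C)=[CH2:6]` the methoxymethyl group is still on C5 and both methyl groups of the nitrogen end are still in their places, but the former H6 stands on N1 and C6 is a methylene end.

As drawn, from left to right, this step is a [1,5] sigmatropic shift of hydrogen from a methyl group, cis to the imine carbon and facing the lone pair of nitrogen, to the nitrogen of a 1-azadiene, giving a dienamine.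

Setting the two drawings side by side, H6-N1 forms and H6-C6 breaks. C3-N1 drops to a single bond and C4-C3 rises to a double bond. C5-C4 drops to a single bond and C6-C5 rises to a double bond. The drawing places C6 at one end of a chain and N1 at the other end, with C5, C4 and C3 between them. Along this chain the drawn double bonds thus change places, and H6 passes from one end of the chain to the other.

Energies and bond orders now enter, and they need two conventions. Unless something else is named, an energy here is an electronic energy at B3LYP-D3(BJ)/def2-SVP in the gas phase and a barrier is counted from the minimum at the reactant end of the path. By bond order is meant the Wiberg bond order in the IAO basis, by charge the IAO charge. The path has a single stage.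

The atom to watch on the climb is H6, with its two partners C6 and N1. 24% of the way along the stretch of the path in which the bonds change, the electronic energy at B3LYP-D3(BJ)/def2-SVP in the gas phase lies 13.0 kcal/mol above the minimum at the reactant end of the path; H6-N1 measures 1.69 Å (bond order 0.12), H6-C6 measures 1.12 Å (0.80).

Where does the transition state lie? 46% of the stretch of the path in which the bonds change lies before the transition state.

How far have the two bonds to H6 changed there? At the transition state the two forming and breaking bonds stand, on average, at 51% of their change in bond order; under 40% counts as early and over 60% as late, so it is central; the per cent of the stretch measures something else, the place on the way.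

How high is the climb to this transition state? The calculation finds a barrier that comes to 22.3 kcal/mol in electronic energy above the minimum at the reactant end of the path at B3LYP-D3(BJ)/def2-SVP in the gas phase. Beside it stands a barrier that comes to 26.6 kcal/mol in electronic energy above the minimum at the reactant end of the path at ωB97M-V/def2-TZVP//B3LYP-D3(BJ)/def2-SVP in the gas phase.

Beyond the transition state, H6-N1 and H6-C6 are again the bonds to read. 48% of the way along the stretch of the path in which the bonds change, the electronic energy at B3LYP-D3(BJ)/def2-SVP in the gas phase lies 21.9 kcal/mol above the minimum at the reactant end of the path; H6-N1 measures 1.27 Å (bond order 0.50), H6-C6 measures 1.43 Å (0.39). At 48% of that stretch the path is not yet at its end: the energy there lies 21.0 kcal/mol above the minimum at the product end of the path. The step as drawn comes with a reaction energy that comes to 0.9 kcal/mol in electronic energy between the minima at the two ends of the path at B3LYP-D3(BJ)/def2-SVP in the gas phase.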